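`CO[C@@H:1]1[C:4](=O)[CH:2]=[C:5]1OC(F)(F)F`

The substituents of this case can be read directly from the drawing. The reactant is a cyclobutenone, a four-membered ring of carbon atoms: C4 carries the carbonyl oxygen, C2 carries one hydrogen, C5 carries the trifluoromethoxy group through its oxygen, and C1 carries one hydrogen and the methoxy group. C2 and C5 share the ring double bond. C1 is the one stereocentre of the reactant, and it stands between the carbonyl carbon C4 and the alkene carbon C5. The two ether oxygens are therefore attached to the two ring carbons joined by C5-C1, while the carbonyl carbon is bonded to C1 on one side and to C2 on the other. The step under discussion is `CO[C@@H:1]1[C:4](=O)[CH:2]=[C:5]1OC(F)(F)F>>CO/[CH:1]=[C:5](/OC(F)(F)F)[CH:2]=[C:4]=O`.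

Reading the two sides against each other, reactant and product are isomers, and the ring is gone in the product. C4-C1 breaks, and it is the one bond that is cut; no bond forms between atoms that were apart. The other three changes are changes of order along what remains. C5-C1 rises to a double bond, C2-C5 drops to a single bond and C4-C2 rises to a double bond. The four former ring carbons now form an open chain that runs from C1 through C5 and C2 to C4, and C4 is the middle carbon of a ketene, doubly bonded to both C2 and its oxygen. C1 is now a doubly bonded carbon with one hydrogen, and the drawn double bond C5-C1 has the methoxy group and the trifluoromethoxy group on opposite sides. How high is the barrier to this opening of the ring?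

No structure was relaxed in a solvent: each number there rests on single points at the gas-phase geometries and is set against the gas phase; energies are electronic, at B3LYP-D3(BJ)/def2-SVP, the barrier counted from the minimum at the reactant end of the path; 0.5 kcal/mol or less counts as about the same. The calculation gives the opening of the ring a barrier of 29.6 kcal/mol in the gas phase. Acetonitrile raises the barrier by 1.6 kcal/mol in the conductor-like model and raises it by 1.9 kcal/mol in SMD. Toluene raises the barrier by 0.9 kcal/mol in the conductor-like model and raises it by 1.3 kcal/mol in SMD. Acetonitrile leaves the barrier 0.7 kcal/mol above where toluene leaves it, both in the conductor-like model. The charges are IAO charges. The labelled atoms as drawn are C1, the ring carbon bearing the methoxy group, C2, the ring carbon bearing hydrogen, C4, the carbonyl carbon, and C5, the ring carbon bearing the trifluoromethoxy group; at them C4-C1 breaks, C4-C2 rises to a double bond, C5-C1 rises to a double bond and C2-C5 drops to a single bond. Signs aside, the labelled atoms bear about as much charge at the transition state as at the reactant end of the path. In every 100 steps computed alike whose labelled atoms bear about as much charge, signs aside, at the transition state, acetonitrile in the conductor-like model lowers the barrier in 48, raises it in 17 and leaves it about the same in 35: this step belongs to the 17 with the higher barrier; in SMD acetonitrile raises this step's barrier.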